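Which groups sit on or next to the reacting atoms in `FC(F)(F)Oc1ccc([C:5]#[N+:6][CH-:9][CH:4]=[CH2:8])cc1>>FC(F)(F)Oc1ccc([C:5]2=[N:6][CH:9]=[CH:4][CH2:8]2)cc1`? C5 carries a benzene ring, and that ring bears a trifluoromethoxy group in the para position to C5. C8 is an unsubstituted methylene end with two hydrogens. C4 and C9 carry one hydrogen each, and N6 carries no hydrogen and no group. The benzene ring is therefore the one substituent on the five reacting atoms, and the trifluoromethoxy group stands on that ring, away from the reacting atoms.

As drawn, from left to right, this step is a 1,5-electrocyclisation of a C-vinyl nitrile ylide.

What is the starting molecule? The ylide `[CH2:8]=[CH:4][CH-:9][N+:6]#[C:5]c1ccc(OC(F)(F)F)cc1` is an open chain of five atoms in the order C5, N6, C9, C4, C8. C5 and N6 are joined by a triple bond. N6 bears a formal plus charge and C9 a formal minus charge, so the molecule is neutral overall. C9 is joined to C4, and C4 and C8 make up the vinyl group, with a double bond between them.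

What is the product? The structure `FC(F)(F)Oc1ccc([C:5]2=[N:6][CH:9]=[CH:4][CH2:8]2)cc1` contains a five-membered ring of four carbons and one nitrogen, and it bears no formal charges. Around the ring the atoms run C5, N6, C9, C4, C8 and back to C5. The drawing has double bonds between C5 and N6 and between C9 and C4. C8 remains a methylene group, now placed between C4 and C5. The benzene ring with its trifluoromethoxy group stays on C5.

Which bonds change as drawn? One bond forms: C5-C8 closes the ring by joining the two ends of the chain. No bond breaks, and no hydrogen moves from one atom to another. C4-C8 drops to a single bond, and C9-C4 rises to a double bond. C5-N6 is drawn as a triple bond in the ylide and as a double bond in the ring. The formal charges on N6 and C9 are gone from the drawing of the product.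

Where on the path between these two structures does the saddle point lie for the new bond C5-C8?

Counted from the minimum at the reactant end of the path, the energies are electronic, at B3LYP-D3(BJ)/def2-SVP in the gas phase; how far a bond has come is measured by the share made of its change in Wiberg bond order from end to end of the path. The barrier comes to 11.2 kcal/mol, the reaction energy to -42.7 kcal/mol. At the saddle point C5-C8 measures 2.44 Å (bond order 0.32).

25%: so far the forming bond has come at the saddle point; over 73 steps of the class, computed alike, the median is 25%, and the middle eight tenths run from 24% to 25%: this step lies at the upper edge of that span, within a point of its end. Of these steps the half with a reaction energy of -42.9 kcal/mol or under has its saddle points at a median of 24%, the other half at 25%: within a point of each other: in this class the two halves do not part; this step is of the less downhill half. Its class beside two others computed alike, in the order of their median reaction energies; each gives that median and the median of how far the bonds have come at the saddle points: this step's class, 73 steps: -42.9 kcal/mol, 25%; a Diels-Alder reaction of a 2-pyrone with an alkyne, 375 steps: -32.2 kcal/mol, 33%; a [2+2] cycloreversion of a cyclobutanone to a ketene and an alkene, 35 steps: +22.7 kcal/mol, 52%. Eight of ten or more of the steps of this step's class keep within one point of its median; allow for as much on a next step of the class. With the geometries unchanged, a better level, ωB97M-V/def2-TZVP, gives this step a reaction energy of -51.1 kcal/mol. At ωB97M-V/def2-TZVP the median reaction energy for this step's class would be about -51 kcal/mol in place of -42.9 kcal/mol.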